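Let me read what is drawn. The dipole is `CC(=O)/[CH:5]=[N+:7](/C)[O-:3]`. C5 carries an acetyl group and one hydrogen. N7 carries a methyl group and the positive formal charge. O3 sits on N7 and bears the negative formal charge. The alkene is `C1CC1[CH:8]=[CH2:4]`. C8 carries a cyclopropyl ring and one hydrogen. C4 is a bare methylene end.

So the dipole reacts at C5 and O3, and the alkene reacts at C8 and C4. Two new bonds must form, one at each end of the dipole. Here is the fork. C5 can join C8 and O3 can join C4, which puts the substituted carbon at carbon: `CC(=O)/[CH:5]=[N+:7](/C)[O-:3].C1CC1[CH:8]=[CH2:4]>>CC(=O)[C@H:5]1[N:7](C)[O:3][CH2:4][C@H:8]1C1CC1`. Or C5 can join C4 and O3 can join C8, which puts the substituted carbon at oxygen: `CC(=O)/[CH:5]=[N+:7](/C)[O-:3].C1CC1[CH:8]=[CH2:4]>>CC(=O)[C@H:5]1[N:7](C)[O:3][C@@H:8](C2CC2)[CH2:4]1`. Either way C5-N7 and C8-C4 each drop to a single bond.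

Each of these two ways comes in two forms, named by the cyclopropyl group. In endo it points to the side of the dipole's middle atom, and in exo it points away from it. That makes four paths. At each transition state the reacting atoms form a ring of five atoms, and the acetyl group is s-trans.

Now what one would expect from the structures alone. The forecaster reasoned that the acetyl group would draw electron density out of the dipole. It reasoned that C5 would be the most electrophilic site and that C4 would be the more nucleophilic end. The new carbon-carbon bond should then join C5 and C4. The forecaster judged that this would also keep the cyclopropyl group away from the acetyl group and the methyl group. The two paths with the substituted carbon at oxygen should therefore lie clearly below the two with the substituted carbon at carbon. Within each pair the forecaster expected that the exo path would lie below the endo path. It mistakenly reasoned that the exo orientation would keep the cyclopropyl group away from the same two groups; with this Z dipole, exo points it away from the methyl group but puts it on the acetyl group's side.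

Unless the sentence names something else, read every energy as electronic energy at ωB97M-V/def2-TZVP on geometries from B3LYP-D3(BJ)/def2-SVP in the gas phase and every barrier as measured from the separated molecules. The blind forecast that the barriers would rise in the order the exo substituted carbon at oxygen path, the endo substituted carbon at oxygen path, the exo substituted carbon at carbon path and the endo substituted carbon at carbon path does not hold: in rising order of the barrier in electronic energy above the separated molecules at ωB97M-V/def2-TZVP//B3LYP-D3(BJ)/def2-SVP in the gas phase: the exo substituted carbon at oxygen path, 11.7 kcal/mol; the endo substituted carbon at oxygen path, 13.5 kcal/mol, and the endo substituted carbon at carbon path, 14.4 kcal/mol, about the same; the exo substituted carbon at carbon path, 15.5 kcal/mol.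

Next I go to the saddle points. The bond orders are of Wiberg's kind, in the IAO basis, at B3LYP-D3(BJ)/def2-SVP.

I take the oxygen pair now. The optimised structure has 2.13 Å for C5-C4 and 2.14 Å for O3-C8 at the transition state of the exo substituted carbon at oxygen path. C5-C4 has made 42% of its change in bond order, and O3-C8 has made 36% of its change in bond order. The transition state of the exo substituted carbon at oxygen path is early.

On to its endo partner, which shows 2.15 Å for C5-C4 and 2.11 Å for O3-C8 at the transition state of the endo substituted carbon at oxygen path. C5-C4 has made 42% of its change in bond order, and O3-C8 has made 38% of its change in bond order. C5-C4 and O3-C8 are about equally far along at the transition state of the endo substituted carbon at oxygen path, and the transition state of the endo substituted carbon at oxygen path is central.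

Now the carbon pair, where C5 meets C8. The endo structure comes with 2.17 Å for C5-C8 and 2.02 Å for O3-C4 at the transition state of the endo substituted carbon at carbon path. C5-C8 has made 41% of its change in bond order, and O3-C4 has made 44% of its change in bond order. At the transition state of the endo substituted carbon at carbon path, O3-C4 and C5-C8 are about equally far along, and the transition state of the endo substituted carbon at carbon path is central.

The exo structure has 2.23 Å for C5-C8 and 2.01 Å for O3-C4 at the transition state of the exo substituted carbon at carbon path. C5-C8 has made 40% of its change in bond order, and O3-C4 has made 43% of its change in bond order. O3-C4 and C5-C8 are about equally far along at the transition state of the exo substituted carbon at carbon path, and the transition state of the exo substituted carbon at carbon path is central.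

Now the two oxygen paths side by side. The barrier in electronic energy above the separated molecules at ωB97M-V/def2-TZVP//B3LYP-D3(BJ)/def2-SVP in the gas phase of the exo substituted carbon at oxygen path lies 1.8 kcal/mol below that of the endo substituted carbon at oxygen path. The exo substituted carbon at oxygen path is favoured over the endo substituted carbon at oxygen path, of the paths computed.

Next, the carbon paths beside that one. The barrier in electronic energy above the separated molecules at ωB97M-V/def2-TZVP//B3LYP-D3(BJ)/def2-SVP in the gas phase of the exo substituted carbon at oxygen path lies 2.7 kcal/mol below that of the endo substituted carbon at carbon path. The barrier in electronic energy above the separated molecules at ωB97M-V/def2-TZVP//B3LYP-D3(BJ)/def2-SVP in the gas phase of the exo substituted carbon at carbon path lies 3.8 kcal/mol above that of the exo substituted carbon at oxygen path. Across all four I have a range of 3.8 kcal/mol between the lowest and the highest value of the barrier in electronic energy above the separated molecules at ωB97M-V/def2-TZVP//B3LYP-D3(BJ)/def2-SVP in the gas phase in the series.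

Now the reaction energies. In rising order of the reaction energy in electronic energy between the separate, relaxed molecules of the two sides at ωB97M-V/def2-TZVP//B3LYP-D3(BJ)/def2-SVP in the gas phase: the exo substituted carbon at oxygen path, -34.8 kcal/mol, and the endo substituted carbon at oxygen path, -34.1 kcal/mol, about the same; the endo substituted carbon at carbon path, -32.2 kcal/mol; the exo substituted carbon at carbon path, -30.8 kcal/mol.

Does the reaction energy go along with the barrier here?

Among the four paths, in every pair that differs in both, the lower barrier in electronic energy above the separated molecules at ωB97M-V/def2-TZVP//B3LYP-D3(BJ)/def2-SVP in the gas phase goes with the lower reaction energy between the separate, relaxed molecules of the two sides; in one further pair the barrier differs though the reaction energy does not.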